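`C=CC[N:8]=[N+:7]=[N-:6].c1coc([C:2]#[CH:9])c1`

On the azide, N8 carries the allyl group, while N6 is the bare end of the nitrogen chain. On the alkyne, C2 carries the furan ring and C9 is the open end with its one hydrogen. The step as drawn is `C=CC[N:8]=[N+:7]=[N-:6].c1coc([C:2]#[CH:9])c1>>C=CC[n:8]1[n:7][n:6][cH:9][c:2]1-c1ccco1`. The step drawn here, read from left to right, is a 1,3-dipolar cycloaddition of an azide to an alkyne. N8-C2 and N6-C9 form as new bonds, so a ring of five atoms closes. The allyl group and the furan ring end up on neighbouring ring atoms.

What would a chemist make of that before any calculation? The forecaster judged the allyl group a plain alkyl substituent that would leave the azide about as reactive as any other. It reasoned that the furan ring should help the alkyne react somewhat, but it thought the alkyne remained a terminal, unactivated one. The forecaster reasoned that additions of this kind should be sluggish and should need heat. It argued that having the two groups as neighbours should push the barrier slightly up. It concluded that this penalty should put the barrier near the top of the range for such additions. On the energy released, the forecaster reasoned that losing the azide unit and gaining a triazole ring with two new bonds should pay well. It thought the furan ring would trade its conjugation with the alkyne for conjugation with the triazole, which would hold the net value back.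

Now to the calculation, where energies are given in electronic energy at ωB97M-V/def2-TZVP//B3LYP-D3(BJ)/def2-SVP in the gas phase and a barrier is counted from the separated molecules, unless something else is named. The climb to the saddle point comes out as a barrier of 18.9 kcal/mol at ωB97M-V/def2-TZVP//B3LYP-D3(BJ)/def2-SVP in the gas phase, in electronic energy, above the separated molecules. The blind forecast of 26.5 kcal/mol for the barrier in electronic energy above the separated molecules at ωB97M-V/def2-TZVP//B3LYP-D3(BJ)/def2-SVP in the gas phase lies 7.6 kcal/mol over the calculated value.

A second starting point is the complex that the two partners form at the reactant end of the path. Counted from there, the step has a barrier of 23.1 kcal/mol at ωB97M-V/def2-TZVP//B3LYP-D3(BJ)/def2-SVP in the gas phase, in electronic energy, above the complex of the two partners. The gap between the two starting points can also be given on the level used for the geometries. Counted from the complex of the two partners the barrier in electronic energy at B3LYP-D3(BJ)/def2-SVP in the gas phase is 6.2 kcal/mol higher than counted from the separated molecules. Keep basis-set superposition in mind: with a double-zeta basis, partners that sit close use each other's basis functions, so the complex and the saddle point both come out a few kcal/mol too low relative to the separated molecules.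

Next, keep the geometries and change only the method. On the geometries optimised at B3LYP-D3(BJ)/def2-SVP, the saddle point's and those of the minima on both sides, the barrier in electronic energy above the separated molecules in the gas phase comes to 13.5 kcal/mol at B3LYP-D3(BJ)/def2-SVP, 12.2 kcal/mol at B3LYP-D3(BJ)/6-31G(d), 21.3 kcal/mol at M06-2X/def2-TZVP, 18.8 kcal/mol at ωB97X-D/6-311+G(d,p) and 18.9 kcal/mol at ωB97M-V/def2-TZVP. Staying with the same functional, from B3LYP-D3(BJ)/def2-SVP to B3LYP-D3(BJ)/6-31G(d)//B3LYP-D3(BJ)/def2-SVP the barrier, counted from the separated molecules, falls by 1.3 kcal/mol; both barriers are in electronic energy in the gas phase. Changing the functional, from B3LYP-D3(BJ)/def2-SVP to M06-2X/def2-TZVP//B3LYP-D3(BJ)/def2-SVP the barrier, counted from the separated molecules, rises by 7.8 kcal/mol; both barriers are in electronic energy in the gas phase. The remaining shift is this one: from B3LYP-D3(BJ)/def2-SVP to ωB97X-D/6-311+G(d,p)//B3LYP-D3(BJ)/def2-SVP the barrier, counted from the separated molecules, rises by 5.3 kcal/mol; both barriers are in electronic energy in the gas phase.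

The step ends at the triazole `C=CCn1nncc1-c1ccco1`. The geometry's own level has a -69.5 kcal/mol reaction energy at B3LYP-D3(BJ)/def2-SVP in the gas phase, in electronic energy, between the minima at the two ends of the path. The path shows a -71.1 kcal/mol reaction energy at ωB97M-V/def2-TZVP//B3LYP-D3(BJ)/def2-SVP in the gas phase, in electronic energy, between the minima at the two ends of the path. The calculation arrives at a -75.6 kcal/mol reaction energy at ωB97M-V/def2-TZVP//B3LYP-D3(BJ)/def2-SVP in the gas phase, in electronic energy, between the separate, relaxed molecules of the two sides. The blind forecast of -62.0 kcal/mol for the reaction energy in electronic energy between the separate, relaxed molecules of the two sides at ωB97M-V/def2-TZVP//B3LYP-D3(BJ)/def2-SVP in the gas phase lies 13.6 kcal/mol over the calculated value.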